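`[CH2:4]=[S+:9][O-:5].O=C(c1ccco1)[CH:6]=[CH2:7]`

Which bonds have to be made and which broken, and what becomes of C4-C7, O5-C6, C4-S9 and C7-C6? Read the reaction as drawn: `[CH2:4]=[S+:9][O-:5].O=C(c1ccco1)[CH:6]=[CH2:7]>>O=C(c1ccco1)[C@H:6]1[O:5][S:9][CH2:4][CH2:7]1`. The step drawn here, read from left to right, is a 1,3-dipolar cycloaddition of a sulfine (a thiocarbonyl oxide) to an alkene.

Take the sulfine. You see three heavy atoms in a row: the methylene carbon C4, the sulfur S9 and the oxygen O5. C4 is doubly bonded to S9 and bears two hydrogens. S9 carries a formal plus charge, and O5 carries a formal minus charge. Now the partner: what does it offer? It offers the carbon-carbon double bond C7-C6. C7 is a methylene end with two hydrogens. C6 bears one hydrogen and a ketone carbonyl carbon, and that carbonyl carbon is joined on its other side to a furan ring, at the ring carbon next to the furan oxygen.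

Which ends meet? The labels tell you. C4-C7 forms, a new carbon-carbon bond between the two methylene carbons. O5-C6 forms, a new carbon-oxygen bond at the carbon that bears the ketone. No bond breaks outright: C4-S9 drops to a single bond, and C7-C6 drops to a single bond. At the saddle point the reacting atoms form a ring of five atoms, and the transition state is endo, with the ketone carbonyl group s-trans to the reacting double bond beside it.

What is new in the product? A saturated five-membered ring runs through O5, S9, C4, C7 and C6, and S9 and O5 carry no formal charge. C6 now bears O5, one hydrogen and the ketone group, and it is drawn with a defined configuration.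

Geometries from B3LYP-D3(BJ)/def2-SVP; on them electronic energies in the gas phase, barriers from the separated molecules. The barrier of this step: 8.0 kcal/mol at B3LYP-D3(BJ)/def2-SVP; 19.7 kcal/mol at ωB97M-V/def2-TZVP; the move, +11.7 kcal/mol. Among the 423 steps of its class computed alike the median move is +11.7 kcal/mol; between +10.7 kcal/mol and +12.6 kcal/mol lie eight of ten: this step lies inside that span. For a next step of this class computed alike: add the class's median to the barrier at B3LYP-D3(BJ)/def2-SVP and allow for 1.0 kcal/mol: so near the sum came to the barrier at ωB97M-V/def2-TZVP in eight of ten or more of these steps. Held against this step: the sum, 19.7 kcal/mol, lies 0.0 kcal/mol from the barrier at ωB97M-V/def2-TZVP, 19.7 kcal/mol: inside the allowance.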